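`COC(=O)[c:5]1c(=O)o[cH:3][cH:8][cH:9]1.CC(=O)N[CH:1]=[CH2:2]`

Let us start with what has to be made: C5-C2 and C3-C1 are the two new bonds, in `COC(=O)[c:5]1c(=O)o[cH:3][cH:8][cH:9]1.CC(=O)N[CH:1]=[CH2:2]>>COC(=O)[C@@:5]12C(=O)O[C@@H:3]([CH:8]=[CH:9]1)[C@H:1](NC(C)=O)[CH2:2]2`. As drawn, from left to right, this step is a Diels-Alder reaction of a 2-pyrone with an alkene.

Look at the ring molecule. It has six ring atoms: C5, a carbonyl carbon, a ring oxygen, C3, C8 and C9. C5 carries the ester group, and C3 is the ring carbon bonded to the ring oxygen. In the other molecule, C1 carries the nitrogen of the amide group and C2 is a methylene end. So C2 goes to the ester-bearing carbon and C1 goes to the carbon next to the ring oxygen. No bond breaks in the drawing. C5-C9 drops to a single bond, C8-C3 drops to a single bond and C2-C1 drops to a single bond, while C9-C8 rises to a double bond. The carbonyl carbon and the ring oxygen remain as a bridge between C5 and C3.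

Now the questions for the board. How high is the barrier of this one saddle point? From which zero do we count it? What happens to that number when we change the level of theory, and when we change the medium? And where does the step end?

We fix the convention now: unless something else is named, an energy here is an electronic energy at ωB97M-V/def2-TZVP on geometries from B3LYP-D3(BJ)/def2-SVP in the gas phase, and a barrier is counted from the separated molecules. For the saddle point we write down a 19.2 kcal/mol barrier in electronic energy above the separated molecules at ωB97M-V/def2-TZVP//B3LYP-D3(BJ)/def2-SVP in the gas phase.

The same saddle point carries a 29.9 kcal/mol barrier in electronic energy above the complex of the two partners at ωB97M-V/def2-TZVP//B3LYP-D3(BJ)/def2-SVP in the gas phase.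

How far apart do the two zeros lie on the level that supplied the geometries? Counted from the complex of the two partners the barrier in electronic energy at B3LYP-D3(BJ)/def2-SVP in the gas phase is 13.5 kcal/mol higher than counted from the separated molecules. Keep basis-set superposition in mind: with a double-zeta basis, partners that sit close use each other's basis functions, so the complex and the saddle point both come out a few kcal/mol too low relative to the separated molecules.

Next we hold the structures in place and change only the level of theory. What does each one give? On the geometries optimised at B3LYP-D3(BJ)/def2-SVP, the saddle point's and those of the minima on both sides, the barrier in electronic energy above the separated molecules in the gas phase comes to 15.3 kcal/mol at B3LYP-D3(BJ)/def2-SVP, 15.5 kcal/mol at M06-2X/6-31G(d), 17.9 kcal/mol at ωB97X-D/def2-SVP, 22.5 kcal/mol at ωB97X-D/def2-TZVP and 19.2 kcal/mol at ωB97M-V/def2-TZVP.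

Now we take each level against the one that supplied the geometries. Going from B3LYP-D3(BJ)/def2-SVP to M06-2X/6-31G(d)//B3LYP-D3(BJ)/def2-SVP, in electronic energy in the gas phase, moves the barrier, counted from the separated molecules, by 0.2 kcal/mol, which counts as about the same. Going from B3LYP-D3(BJ)/def2-SVP to ωB97X-D/def2-SVP//B3LYP-D3(BJ)/def2-SVP, in electronic energy in the gas phase, raises the barrier, counted from the separated molecules, by 2.6 kcal/mol. Going from B3LYP-D3(BJ)/def2-SVP to ωB97X-D/def2-TZVP//B3LYP-D3(BJ)/def2-SVP, in electronic energy in the gas phase, raises the barrier, counted from the separated molecules, by 7.2 kcal/mol.

Last comes the medium, with four continuum settings to put on the board. Going from the gas phase to a conductor-like polarizable continuum model of acetonitrile at B3LYP-D3(BJ)/def2-SVP, in electronic energy, raises the barrier, counted from the separated molecules, by 2.6 kcal/mol, and going from the gas phase to the SMD (solvation model based on density) continuum model of acetonitrile at B3LYP-D3(BJ)/def2-SVP, in electronic energy, raises the barrier, counted from the separated molecules, by 2.0 kcal/mol. Going from the gas phase to a conductor-like polarizable continuum model of toluene at B3LYP-D3(BJ)/def2-SVP, in electronic energy, raises the barrier, counted from the separated molecules, by 1.3 kcal/mol, and going from the gas phase to the SMD (solvation model based on density) continuum model of toluene at B3LYP-D3(BJ)/def2-SVP, in electronic energy, raises the barrier, counted from the separated molecules, by 1.3 kcal/mol.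

Where does the step lead, once both new bonds stand in the bridged product?

The step shows a reaction energy in electronic energy between the minima at the two ends of the path at ωB97M-V/def2-TZVP//B3LYP-D3(BJ)/def2-SVP in the gas phase that comes to -19.2 kcal/mol.

It also shows a reaction energy in electronic energy between the minima at the two ends of the path at B3LYP-D3(BJ)/def2-SVP in the gas phase that comes to -9.5 kcal/mol.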